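Reading `C/[C:3](O)=[C:4](/N)C[NH:6][CH:1]=O>>C[C@@:3](O)([CH:1]=O)[C@:4]1(N)C[NH:6]1` from left to right, three bonds tell the story. C3-C1 forms, N6-C4 forms, and N6-C1 breaks. Which other reactions change these same bonds, and what do their barriers say about this one before it is computed for itself?

The starting material `C/[C:3](O)=[C:4](/N)C[NH:6][CH:1]=O` is an open chain. C3 carries a methyl group and a hydroxyl group and is drawn with a double bond to C4. C4 carries an amino group and a methylene group, and that methylene leads to N6, which holds the formyl carbon C1. In the product `C[C@@:3](O)([CH:1]=O)[C@:4]1(N)C[NH:6]1` the formyl group has left N6 and now sits on C3, while N6 has closed onto C4, so a three-membered ring of C4, the methylene carbon and N6 appears. C3-C4 drops to a single bond. The reacting atoms C1, C3, C4 and N6 form a ring of four atoms at the transition state.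

Now the comparison set. The class is defined by the bonds that form, break and change their bond order (C3-C1 and N6-C4 form, N6-C1 breaks, and C3-C4 changes its bond order), by one reactant molecule and by the RGD1 data set, computed anew at B3LYP-D3(BJ)/def2-SVP; nothing else is shared by rule. The numbers of the class are counted over the 32 reactions of this class from the RGD1 data set that we have computed anew, each with a path of our own that joins its two ends.

Before an energy is quoted, the convention: the level is ωB97M-V/def2-TZVP//B3LYP-D3(BJ)/def2-SVP in the gas phase and the energies are given in electronic energy, unless something else is named; a barrier is counted from the minimum at the reactant end of the path. How high do these relatives sit? The card shows a median barrier of the class of 79.4 kcal/mol in electronic energy above the minimum at the reactant end of the path. Toward the easy end of the spread it has a 10th-percentile barrier of the class of 65.1 kcal/mol. What they pay in the balance from start to finish is a median reaction energy of the class of 41.6 kcal/mol in electronic energy.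

What does that say for the present substrate, and how does it compare with the result? As it turned out, the class card's estimate of 79.5 kcal/mol for the barrier in electronic energy above the minimum at the reactant end of the path at ωB97M-V/def2-TZVP//B3LYP-D3(BJ)/def2-SVP in the gas phase, made without this reaction, came out 23.5 kcal/mol too high. How reliable is such a number in its own set? The check on the card returns a mean absolute error of 11.9 kcal/mol for the card's own estimate of the barrier in electronic energy (the median of the other members), each member left out in turn.

Then this reaction's own energies. For the formyl shift with ring closure the calculation finds a barrier of 56.0 kcal/mol in electronic energy above the minimum at the reactant end of the path at ωB97M-V/def2-TZVP//B3LYP-D3(BJ)/def2-SVP in the gas phase. The product end of the path lies at a reaction energy of 24.5 kcal/mol in electronic energy between the minima at the two ends of the path at ωB97M-V/def2-TZVP//B3LYP-D3(BJ)/def2-SVP in the gas phase.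

Where along the way does the saddle point stand, and which bond has come how far there? For words on progress, the bond orders are of Wiberg's kind, in the IAO basis, at B3LYP-D3(BJ)/def2-SVP. On the position, the saddle point is late. Between the two new bonds, at the transition state, N6-C4 is less advanced than C3-C1. For the two bonds at nitrogen, at the transition state, N6-C1 is further along than N6-C4.

The lengths come next. The card has a median C3-C1 length of 1.62 Å at the transition states of the class and a median N6-C4 length of 1.89 Å. For the bond that breaks it gives a 90th-percentile N6-C1 length of 2.14 Å. Applied to the carbon-carbon bond of this substrate, the class card's estimate of 1.62 Å for C3-C1 at the transition state, made without this reaction, came out 0.04 Å too long. For the ring-closing bond, the class card's estimate of 1.89 Å for N6-C4 at the transition state, made without this reaction, came out 0.27 Å too short. For the bond from nitrogen to the formyl carbon, the class card's estimate of 1.61 Å for N6-C1 at the transition state, made without this reaction, came out 0.56 Å too short. The optimised saddle point itself has C3-C1 at 1.58 Å and N6-C4 at 2.16 Å and N6-C1 at 2.17 Å at the transition state.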